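The groups at the reacting atoms can be read from the two sides of the step, `COC(=O)[C:9](=[O:6])[CH2:8][Si:2](C)(C)C` and `COC(=O)[C:9]([O:6][Si:2](C)(C)C)=[CH2:8]`. As drawn, from left to right, this step is a 1,3-shift of a silyl group from carbon to oxygen. The reactant is a methyl alpha-keto ester. Its ketone carbon C9 is doubly bonded to O6 and is joined on one side to the carbonyl carbon of the methyl ester group and on the other to the methylene carbon C8. C8 carries two hydrogens and a trimethylsilyl group, whose silicon atom Si2 bears three methyl groups. Along the chain of the reactant, two atoms lie between Si2 and O6: C8 and C9. The product is a silyl enol ether, a methyl acrylate with a trimethylsilyloxy group on C9. In it, O6 has two single bonds and links C9 to Si2, while C8 is a methylene end doubly bonded to C9, which also bears the ester group. The bond new on the product side is Si2-O6, and the bond gone from the reactant is Si2-C8. In the same step, C8-C9 rises to a double bond and C9-O6 drops to a single bond. By reaction energy is meant the difference between the reactant and the product, each at its lowest located minimum; both levels are run on one set of geometries, from B3LYP-D3(BJ)/def2-SVP; electronic energies in the gas phase are used throughout. From M06-2X/def2-TZVP to ωB97M-V/def2-TZVP this step's reaction energy goes from -16.7 kcal/mol to -13.9 kcal/mol, a shift of +2.8 kcal/mol. Within the class, over 203 counted steps, shifts run from +2.5 kcal/mol to +3.4 kcal/mol in eight cases of ten, with a median of +2.9 kcal/mol; this step is among those counted and lies inside that span. For a further step of this class, the class's rule gives that step's reaction energy at ωB97M-V/def2-TZVP as the one at M06-2X/def2-TZVP plus 2.9 kcal/mol; 0.5 kcal/mol is the margin, as far as that span reaches from the median; what the margin covers is the shift's spread among the counted steps, not the error of either level. On this step: -16.7 kcal/mol plus 2.9 kcal/mol gives -13.8 kcal/mol, against -13.9 kcal/mol at ωB97M-V/def2-TZVP; the two values lie 0.1 kcal/mol apart, inside the margin.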